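Notes to self. The forecaster had the drawn structures, the list of bonds that change, the level, the medium and the question; it had no number from the calculation, neither an energy nor a length.

The step as drawn: `Fc1c(F)c(F)c(-[c:2]2cc[c:10]([O:11][CH2:5][CH:3]=[CH2:1])[cH:8][cH:7]2)c(F)c1F>>Fc1c(F)c(F)c([C:2]2=[CH:7][C@H:8]([CH2:1][CH:3]=[CH2:5])[C:10](=[O:11])C=C2)c(F)c1F`.

The step drawn here, read from left to right, is a Claisen-type [3,3]-sigmatropic rearrangement of an allyl vinyl or allyl aryl ether, sulfide or amine.

Reading the left side first: a six-membered carbon ring carries the ether oxygen O11 on C10 and a pentafluorophenyl ring on C2, and these two positions lie opposite each other. O11 holds the allyl chain C5, C3, C1, with the double bond between C3 and C1. C8 is a ring neighbour of C10, and C7 sits between C8 and C2.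

On the right side the chain has moved. C8-C1 is the new bond and O11-C5 is lost. C10-O11 rises to a double bond, C5-C3 rises to a double bond, and C3-C1 drops to a single bond. In the carbon ring, C8-C10 and C8-C7 drop to single bonds and C7-C2 rises to a double bond. C8 now carries a hydrogen and the allyl chain, and C10 is a ketone carbon. The atoms C8, C10, O11, C5, C3 and C1 make up the ring of the reacting array. The shape of that array at the saddle point is a boat, and C8-C7 and C7-C2 lie outside it.

The forecaster reasoned that the carbon ring would give up its benzene-type stabilization, so the shift should be harder than a purely aliphatic one. The forecaster judged that the boat would suffer from eclipsing and should lie above a chair arrangement. The pentafluorophenyl group was thought to be remote from the reacting atoms, and it was expected to change the barrier only slightly. From these points the forecaster inferred a barrier figure of its own. For the geometry the forecaster pictured a somewhat dissociative saddle point. The carbon-oxygen bond should already be stretched, while the new carbon-carbon bond would still be long. It guessed one length for C8-C1 and one for O11-C5. The forecaster concluded that the bonds would be about evenly made and broken, so the saddle point should count as central.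

Now the calculation. It finds a single imaginary frequency of 330i cm-1, and the path has a single stage.

For the forming bond, the optimised structures have C8-C1 at 1.57 Å at the product end of the path and C8-C1 at 2.27 Å at the transition state.

The forecast of 2.30 Å for C8-C1 is 0.03 Å longer than the calculated value and counts as a hit.

The breaking bond runs from O11-C5 at 1.42 Å at the reactant end of the path to O11-C5 at 2.23 Å at the transition state.

The forecast of 2.00 Å for O11-C5 is 0.23 Å shorter than the calculated value.

Next, the bonds by their orders: bond orders are Wiberg bond orders in the IAO basis and charges are IAO charges, at B3LYP-D3(BJ)/def2-SVP. The forming and breaking pair carry C8-C1 with a bond order of 0.34 at the transition state and O11-C5 with a bond order of 0.23. The remaining bonds of the chain and the oxygen show C10-O11 with a bond order of 1.49, C5-C3 with a bond order of 1.54 and C3-C1 with a bond order of 1.42. The carbon ring has C8-C10 with a bond order of 1.16, C8-C7 with a bond order of 1.29 and C7-C2 with a bond order of 1.50.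

Set against the end points, C8-C1 has covered 36% of the way to its product bond order, and O11-C5 has covered 75% of the way to its product bond order. By this measure the bonds are less evenly made and broken than the forecaster guessed, with the breaking ahead. On average the two forming and breaking bonds stand at 55% of their change in bond order, with a synchronicity of 0.64 at the transition state.

The blind forecast that the transition state would be central holds: the saddle point is central.

On the sequence of the two bonds, at the transition state, O11-C5 is further along than C8-C1, and along the path O11-C5 changes before C8-C1. The motion along the imaginary mode divides between the same pair: of the stretching of the two forming and breaking bonds in the imaginary mode, C8-C1 makes up 57%, and of the stretching of the two forming and breaking bonds in the imaginary mode, O11-C5 makes up 43%.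

That leaves the energies. The level is ωB97M-V/def2-TZVP//B3LYP-D3(BJ)/def2-SVP in the gas phase and the energies are given in electronic energy with zero-point energy, unless something else is named; a barrier is counted from the reactant at its lowest located minimum. For the overall change the calculation has a reaction energy in electronic energy with zero-point energy between the separate, relaxed molecules of the two sides at ωB97M-V/def2-TZVP//B3LYP-D3(BJ)/def2-SVP in the gas phase that comes to 9.5 kcal/mol.

The climb itself comes next.

Keeping the structures of the saddle point and of the minima on both sides as B3LYP-D3(BJ)/def2-SVP gave them, the barrier in electronic energy with zero-point energy above the reactant at its lowest located minimum in the gas phase is 36.0 kcal/mol at B3LYP-D3(BJ)/def2-SVP, 37.7 kcal/mol at B3LYP/6-31G(d), 34.5 kcal/mol at B3LYP-D3(BJ)/6-31G(d), 33.9 kcal/mol at B3LYP-D3(BJ)/def2-TZVP and 43.2 kcal/mol at ωB97M-V/def2-TZVP.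

The blind forecast of 37.0 kcal/mol for the barrier in electronic energy with zero-point energy above the reactant at its lowest located minimum at ωB97M-V/def2-TZVP//B3LYP-D3(BJ)/def2-SVP in the gas phase lies 6.2 kcal/mol under the calculated value.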